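`CC(=O)N(C)[C:6]1=[CH:2][C@@H:8](C)[S:5](=O)(=O)[CH2:9]1>>CC(=O)N(C)[C:6](/[CH:2]=[CH:8]/C)=[CH2:9].O=[S:5]=O`

`CC(=O)OC[C:6]1=[CH:2][C@H:8](C)[S:5](=O)(=O)[CH2:9]1>>CC(=O)OC[C:6](/[CH:2]=[CH:8]/C)=[CH2:9].O=[S:5]=O`

One class holds both reactions shown: taken from left to right as drawn, either one is a cheletropic loss of sulfur dioxide from a 3-sulfolene to a diene.

Same in both: the left-hand side is one molecule, a five-membered ring of C6, C2, C8, S5 and C9, with C2-C6 drawn double, two oxygens on S5 and a methyl group on C8. The right-hand side is two molecules: sulfur dioxide, which holds S5 and its two oxygens, and an open-chain diene running C9, C6, C2, C8, with C9 as its methylene end and the methyl group on C8. Gone on the right: C8-S5 and C9-S5, so the ring is open and S5 has no bond to carbon. Also on the right, C8-C2 rises to a double bond and C6-C9 rises to a double bond, while C2-C6 drops to a single bond.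

The changed group sits on C6. In the acetyl(methyl)amino member it is an amide nitrogen bonded straight to C6, carrying a methyl group and an acetyl group. In the acetoxymethyl member it is a methylene carbon on C6, carrying the oxygen of an acetate ester. On both sides the group is on C6, an atom whose bonds to C2 and C9 change. C6 has no bond to S5: it is next to C9, and C2 stands between it and C8.

What is compared throughout is the reaction energy at B3LYP-D3(BJ)/def2-SVP in the gas phase; right-hand side less left-hand side, taken between the separate, relaxed molecules of the two sides: that is either member's reaction energy; lower means further towards the negative; at 1.0 kcal/mol or less apart, two reaction energies are too close to call; the structures of reactants and products were optimised once, at B3LYP-D3(BJ)/def2-SVP, and their harmonic frequencies come from that level too; the conditions behind a free energy are an ideal gas at 1 atm for each molecule, and 298.15 K; both reactions split one molecule into two; the entropy gained with the new free motion enters only the free energy, with a minus sign.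

The reaction energies in electronic energy are 8.0 kcal/mol (the acetyl(methyl)amino member) and 8.8 kcal/mol (the acetoxymethyl member); with a difference of 0.8 kcal/mol no lower member is named.

For the reaction energy in free energy the calculation returns -9.9 kcal/mol for the acetyl(methyl)amino member and -7.4 kcal/mol for the acetoxymethyl member; the acetyl(methyl)amino member's reaction energy is the lower of the two, by 2.5 kcal/mol.

Run the acetoxymethyl member's reaction forwards and the acetyl(methyl)amino member's backwards, on paper: the energy of that exchange is the acetoxymethyl member's reaction energy less the acetyl(methyl)amino member's.

The acetyl(methyl)amino member's reaction energy shifts by -17.9 kcal/mol between electronic energy and free energy; the acetoxymethyl member's shifts by -16.2 kcal/mol; the difference between the two changes by 1.7 kcal/mol, from +0.8 kcal/mol to +2.5 kcal/mol.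

From 285 reactions of this class 365 pairs were formed and counted: signs aside, the median is 16.4 kcal/mol for a reaction energy's shift and 0.4 kcal/mol for a difference's change, and 0.8 kcal/mol bounds the change in eight pairs out of ten; of 269 pairs with a lower member in electronic energy, that member is still the lower in free energy in 248, the other one in none, and the call is too close in 21; this pair is one of the pairs counted for the class.

For one more pair from the class, the difference in electronic energy serves as the estimate in free energy, to within 0.8 kcal/mol eight times out of ten; the ranking is kept in 248 of 269 ranked pairs; single reaction energies are shifted at least twice as much, 16.4 kcal/mol against 0.4 kcal/mol in the median; agreement between the two settings is counted; the accuracy of the harmonic treatment is a separate matter.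

This pair: a change of 1.7 kcal/mol in the difference, outside the 0.8 kcal/mol that covers eight pairs in ten; and a ranking is possible in free energy (the acetyl(methyl)amino member lower) but not in electronic energy.

How often such an estimate holds was counted on some computed cases of the class; for further cases it may hold less often.

B3LYP-D3(BJ)/def2-SVP puts the electronic reaction energies too low: on the same geometries ωB97M-V/def2-TZVP gives +17.0 kcal/mol for the acetyl(methyl)amino member and +17.7 kcal/mol for the acetoxymethyl member.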